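A: Start from what is drawn. The reactant `O=[N+]([O-])c1cccc([N:3]2[C:4](=O)[CH2:6][CH2:1]2)c1` is a four-membered lactam ring. N3 carries the aryl group, and that aryl ring holds a nitro group meta to the nitrogen. C4 is the carbonyl carbon and sits between N3 and the methylene C6. The other methylene, C1, links C6 back to N3.

B: And the products?

A: An aryl isocyanate, `O=[N+]([O-])c1cccc([N:3]=[C:4]=O)c1`, and ethene, `[CH2:6]=[CH2:1]`. So the ring is cut across. C6-C4 breaks, and C1-N3 breaks. C6-C1 rises to a double bond in the ethene, and N3-C4 rises to a double bond in the isocyanate.

B: Two ring bonds go, then, one next to the carbonyl group and one next to the aryl-bearing nitrogen. Do they go together or one after the other? Where on the way does the transition state lie? And how high is it?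

A: Those are the three questions. Two conventions are needed for walking the path. For energies, barriers are counted from the minimum at the reactant end of the path; unless something else is named they are given in electronic energy, in the gas phase, at B3LYP-D3(BJ)/def2-SVP. For the bonds, by bond order is meant the Wiberg bond order in the IAO basis.

B: Fine. Take a point close to the reactant end and look at both ring bonds there. How long are they, and what does the molecule cost at that geometry?

A: In the calculation, at 4% of the stretch of the path in which the bonds change the electronic energy at B3LYP-D3(BJ)/def2-SVP in the gas phase is 24.0 kcal/mol above the minimum at the reactant end of the path, with C6-C4 at 1.53 Å (bond order 0.93), C1-N3 at 1.74 Å (0.87).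

B: I will keep those two lengths and the two bond orders in mind. What do we look at next?

A: The same two bonds again, at the top of the profile. The thing to read there is how each one stands against its own value at the point we just had.

B: Then first say where the top is.

A: On the computed path, the transition state comes at 67% of the stretch of the path in which the bonds change.

B: And the molecule there?

A: The optimised saddle point is the same place on the path: at 67% of the stretch of the path in which the bonds change the electronic energy at B3LYP-D3(BJ)/def2-SVP in the gas phase is 58.0 kcal/mol above the minimum at the reactant end of the path, with C6-C4 at 1.90 Å (bond order 0.45), C1-N3 at 2.28 Å (0.19).

B: That gives both bonds at the top. Now the sequence over the whole path, which was my first question. Is there a call on it?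

A: There is: along the path C6-C4 lags behind C1-N3.

B: Does the molecule stop anywhere between the two cleavages?

A: As for the shape of the profile, the path runs in one stage.

B: Good. That leaves the height. What is the climb from the lactam to the saddle point?

A: The path's own level yields a barrier in electronic energy above the minimum at the reactant end of the path at B3LYP-D3(BJ)/def2-SVP in the gas phase that comes to 58.0 kcal/mol.

B: And with a single-point energy from the second functional on the same geometries?

A: That refinement returns a barrier in electronic energy above the minimum at the reactant end of the path at ωB97M-V/def2-TZVP//B3LYP-D3(BJ)/def2-SVP in the gas phase that comes to 60.1 kcal/mol.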